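The reaction `C/[CH:4]=[CH:8]\[CH:7]=[CH2:2].COC(OC)[CH:1]=[O:6]>>COC(OC)[C@H:1]1[C@H:4](C)[CH:8]=[CH:7][CH2:2][O:6]1` joins the diene `[CH2:2]=[CH:7]/[CH:8]=[CH:4]\C`, which carries a methyl group on its end carbon C4, to the aldehyde `COC([CH:1]=[O:6])OC`, whose carbonyl carbon C1 carries a dimethoxymethyl group. The second member has the same diene and takes the aldehyde `CC(=O)OC[CH:1]=[O:6]`, with an acetoxymethyl group on C1. The one change therefore sits directly on C1, an atom that forms a new bond. In one member C1 is joined to a carbon bearing two methoxy groups, and in the other to a methylene bearing the ester oxygen. Two bonds form, C4-C1 and C2-O6, while C1-O6, C2-C7 and C4-C8 drop to single bonds and C7-C8 rises to a double bond. The products are `COC(OC)[C@@H:1]1[O:6][CH2:2][CH:7]=[CH:8][C@H:4]1C` and `CC(=O)OC[C@H:1]1[O:6][CH2:2][CH:7]=[CH:8][C@@H:4]1C`, each a six-membered ring of C1, C4, C8, C7, C2 and O6.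

The forecaster reasoned that any group lowering the empty orbital at C1 and O6 would lower the barrier. It reasoned that hindrance on the approach of C4 to C1 would raise the barrier. The forecaster expected the ester oxygen to pull on the carbonyl only weakly through its methylene, and expected that slender methylene to offer little hindrance. The forecaster expected the two oxygens of the dimethoxymethyl group to withdraw electron density from the carbonyl more strongly, and it reasoned that their carbon would project toward the diene and the methyl group on C4. It assumed that rotating one methoxy group away would relieve this in part. The forecaster concluded that the dimethoxymethyl member would have the lower barrier, and that the electronic activation would outweigh the hindrance. It guessed a figure for the gap.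

Here the level is ωB97M-V/def2-TZVP//B3LYP-D3(BJ)/def2-SVP in the gas phase, energies are told in electronic energy and a barrier is measured from the separated molecules, save where something else is named. As to the order of the two members, the blind forecast that the dimethoxymethyl member would have the lower barrier holds: the barrier in electronic energy above the separated molecules at ωB97M-V/def2-TZVP//B3LYP-D3(BJ)/def2-SVP in the gas phase for the acetoxymethyl member, 27.4 kcal/mol, is higher than that for the dimethoxymethyl member, 26.0 kcal/mol. The blind forecast of 1.5 kcal/mol for the gap by which the dimethoxymethyl member would lie below the other, both barriers taken in electronic energy above the separated molecules at ωB97M-V/def2-TZVP//B3LYP-D3(BJ)/def2-SVP in the gas phase, came out 0.1 kcal/mol too large, which counts as a hit. Across the pair, the barrier in electronic energy above the separated molecules at ωB97M-V/def2-TZVP//B3LYP-D3(BJ)/def2-SVP in the gas phase of the dimethoxymethyl member lies 1.4 kcal/mol below that of the acetoxymethyl member.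

Each member's path runs through an endo transition state, with the reacting atoms in a ring of six. The bond to ask about at the substituted carbon is C4-C1, and then C2-O6 at the other end of the ring. The bond orders are of Wiberg's kind, in the IAO basis, at B3LYP-D3(BJ)/def2-SVP. The two members are about the same in the C4-C1 distance, the C2-O6 distance, the mean share of their change in bond order that the two forming bonds have made and the synchronicity, all at the transition state. Along the path as a whole, the transition state is central in both members.

The step ends at the two ring products, and there the reaction energy in electronic energy between the separate, relaxed molecules of the two sides at ωB97M-V/def2-TZVP//B3LYP-D3(BJ)/def2-SVP in the gas phase for the acetoxymethyl member, -27.6 kcal/mol, is higher than that for the dimethoxymethyl member, -31.1 kcal/mol. A second pair of barriers stands beside the first: the barrier in electronic energy above the separated molecules at B3LYP-D3(BJ)/def2-SVP in the gas phase for the acetoxymethyl member, 21.5 kcal/mol, and that for the dimethoxymethyl member, 21.0 kcal/mol, are about the same.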